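What can be read off the drawing alone? The reactant `O=[C:6]1[CH:9]=[CH:3][NH:2]1` is a ring of four atoms. C6 carries a carbonyl oxygen outside the ring and is joined to the nitrogen N2 and to the carbon C9. N2 bears one hydrogen. C9 and C3 each bear one hydrogen and share the ring's double bond. The product `[H]/[N:2]=[CH:3]/[CH:9]=[C:6]=O` is an open chain with the same atoms.

Which bonds must change? N2-C6 breaks. C6-C9 rises to a double bond, C3-C9 drops to a single bond, and N2-C3 rises to a double bond. The reacting atoms form a ring of four atoms at the transition state.

What would somebody say who had only these drawings? The forecaster reasoned that the opening should give off energy and that the amide linkage should already be weakened, though it was mistaken to blame the nitrogen lone pair itself: an amide's C-N bond is normally strengthened by that pair's donation into the carbonyl, and weakened when that donation is hindered. It reasoned that the ring atoms would still need considerable torsion, so the saddle point should be central. The forecaster pictured a single event and expected no intermediate. The forecaster thought that the opening of the small ring should cost less than an ordinary cleavage of a single bond, and it guessed a barrier on that ground.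

Before any number can be weighed, its conventions have to be known. On the energies, barriers are counted from the minimum at the reactant end of the path; unless something else is named they are given in electronic energy, in the gas phase, at B3LYP-D3(BJ)/def2-SVP. On the bonds, by bond order is meant the Wiberg bond order in the IAO basis, by charge the IAO charge.

Where do N2 and C6 stand near the reactant end of the path? In the calculation, 5% into the stretch of the path in which the bonds change, the electronic energy at B3LYP-D3(BJ)/def2-SVP in the gas phase stands at 1.2 kcal/mol above the minimum at the reactant end of the path; N2-C6 is 1.56 Å long (bond order 0.85).

The next thing to know is where the top of the path lies. The computed path answers that the transition state comes at 42% of the stretch of the path in which the bonds change. On its position: the blind forecast that the transition state would be central holds: judged by how far the bond changes have come, the transition state is central.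

How high is that top? The climb comes out as a 7.2 kcal/mol barrier in electronic energy above the minimum at the reactant end of the path at B3LYP-D3(BJ)/def2-SVP in the gas phase. A second energy on the same geometry gives a 9.9 kcal/mol barrier in electronic energy above the minimum at the reactant end of the path at ωB97M-V/def2-TZVP//B3LYP-D3(BJ)/def2-SVP in the gas phase. As to the height, the blind forecast of 27.0 kcal/mol for the barrier in electronic energy above the minimum at the reactant end of the path at B3LYP-D3(BJ)/def2-SVP in the gas phase was 19.8 kcal/mol too high.

Beyond the top, the same pair of atoms is again what to look at, now toward the product end. There, 75% into the stretch of the path in which the bonds change, the electronic energy at B3LYP-D3(BJ)/def2-SVP in the gas phase stands at 1.2 kcal/mol above the minimum at the reactant end of the path; N2-C6 is 2.13 Å long (bond order 0.23).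

One question is left: does the path hold any stop on its way? The blind forecast that the path would run in one stage holds: the path runs in one stage.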